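The drawing of this step, `C/[CH:3]=[N:8]\[CH:4]=[C:2](/C)C(N)N>>C/[CH:3]=[N+:8]1\[CH-:4][C@:2]1(C)C(N)N`, has a methyl group and a carbon bearing two amino groups on C2, and one hydrogen on C4. The class of this step gathers steps that start from one molecule, drawn from a public data set and recomputed at one level, in each of which, as here, a carbon-nitrogen bond forms and a carbon-carbon double bond becomes a single bond. Of a structure only the changing bonds, and which of them have an atom in common, decide on membership; 10 non-hydrogen atoms is the largest member's size. The reactant has an open chain of four atoms at its core: C3 carries a methyl group and one hydrogen and is double-bonded to N8, N8 has a single bond to C4, and C4 is double-bonded to C2. The nitrogen stands inside this chain, flanked by two carbons, and C4 is the one atom between N8 and C2. The two amino groups stand on the carbon next to C2, and their nitrogens are outside the labelled set. In the step, C2-N8 forms, joining two atoms that share C4 as a neighbour, and C2-C4 drops to a single bond. The product holds a three-membered ring of two carbons and one nitrogen. In it N8 bears a formal positive charge, C4 bears a formal negative charge and its one hydrogen, and C2, drawn as a stereocentre, bears four single bonds: to N8, to C4, to the methyl group and to the carbon with the amino groups. Measured from the minimum at the reactant end of the path, the two barriers share one level, B3LYP-D3(BJ)/def2-SVP in the gas phase, which also gave geometries and harmonic frequencies; in this class one molecule passes through the saddle point. To the electronic barrier is added the change in zero-point energy, the energy that a molecule's vibrations keep even at absolute zero. In electronic energy the barrier is 62.8 kcal/mol, with zero-point energy 60.9 kcal/mol: this step's correction comes to -1.9 kcal/mol. The class is counted over 77 steps: their median correction is -2.0 kcal/mol, and four in five of them fall between -2.7 kcal/mol and -1.3 kcal/mol; the step told here lies inside that range. A margin of 0.7 kcal/mol around the electronic barrier less 2.0 kcal/mol took in at least four in five of these steps: keep it for a further step. For this step the median correction gives 60.8 kcal/mol, the computed barrier 60.9 kcal/mol: a gap of 0.1 kcal/mol, inside the margin.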